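Picture what the forecaster had on the desk, and what it lacked. It had the open chain `C/[C:5](O)=[C:4](N)/[CH:2]=[CH:8]\N`, the ring `C[C@:5]1(O)[C@H:8](N)[CH:2]=[C:4]1N`, and the roster of bonds that change. It had no energy, no length and no bond order from any calculation. You are in that position whenever you meet a reaction cold, so let us begin there too.

What do the drawings alone tell you? The four carbons C5, C4, C2 and C8 stand in a row, with double bonds at both ends of the row. C5 carries a methyl group and a hydroxy group, C4 an amino group, C8 another amino group. The ends of the row are joined when C5-C8 forms, and the drawn product is a ring of four carbons. C5-C4 drops to a single bond, C4-C2 rises to a double bond, and C2-C8 drops to a single bond. Nothing is drawn as breaking.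

How did the forecaster go on from here? The forecaster reasoned that closing a four-carbon diene to such a ring is costly in itself. It reasoned that the hydroxy and amino groups feed the open chain's conjugation, and that the groups on C5 and C8 would give this up in the ring. The forecaster judged that the groups on the chain would add to the cost, so the barrier should be high. The forecaster concluded that the ring would lie above the open chain in energy. From that it inferred that the transition state should look like the product, with the ends of the chain already close to one another.

Now to the optimised saddle point, where the reacting atoms form a ring of four atoms. How far apart are the two ends? The geometry has C5-C8 measuring 2.26 Å at the transition state, and for scale the closed ring has C5-C8 measuring 1.59 Å at the product end of the path. On that distance, the blind forecast of 2.15 Å for C5-C8 at the transition state was 0.11 Å too short, which counts as a hit.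

Before you look at bond orders, you need one convention: the charges are IAO charges and the bond orders are of Wiberg's kind, in the IAO basis, at B3LYP-D3(BJ)/def2-SVP. Along the carbon row the saddle point shows C5-C8 with a bond order of 0.46 at the transition state, then C5-C4 with a bond order of 1.21. The other two bonds of the row come out as C4-C2 with a bond order of 1.48 and C2-C8 with a bond order of 1.31. How much of its way has the new bond covered? In the calculation, C5-C8 stands at 47% of its change in bond order. As for the course of the closure, the path runs in one stage. Where on the path, then, does the saddle point sit? The blind forecast that the transition state would be late does not hold: the transition state is central.

That leaves the energies, and they need a convention too: unless something else is named, an energy here is an electronic energy at M06-2X/def2-TZVP on geometries from B3LYP-D3(BJ)/def2-SVP in the gas phase, and a barrier is counted from the minimum at the reactant end of the path. From chain to ring the computed path has an 8.0 kcal/mol reaction energy in electronic energy between the minima at the two ends of the path at M06-2X/def2-TZVP//B3LYP-D3(BJ)/def2-SVP in the gas phase. And how high is the climb? For the closure the calculation finds a barrier of 58.4 kcal/mol in electronic energy above the minimum at the reactant end of the path at M06-2X/def2-TZVP//B3LYP-D3(BJ)/def2-SVP in the gas phase. Against this number, the blind forecast of 44.0 kcal/mol for the barrier in electronic energy above the minimum at the reactant end of the path at M06-2X/def2-TZVP//B3LYP-D3(BJ)/def2-SVP in the gas phase was 14.4 kcal/mol too low.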